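`C[S:1]C.Fc1ccc([C:6](=[O:4])[O:7][OH:5])cc1`

Two methyl groups sit on S1 in the reaction we have on the board, `C[S:1]C.Fc1ccc([C:6](=[O:4])[O:7][OH:5])cc1>>C[S:1](C)=[O:5].Fc1ccc([C:6]([OH:4])=[O:7])cc1`. O5 carries H5 and is joined to O7. O7 sits on the acyl carbon C6, which also carries the carbonyl oxygen O4 and a fluorinated benzene ring. In the drawing, two bonds form, S1-O5 and H5-O4, and two break, O5-H5 and O5-O7. O7-C6 rises to a double bond and C6-O4 drops to a single bond.

The step drawn here, read from left to right, is an oxidation of a sulfide or thiophene at sulfur by a peracid.

The forecaster expected an easy attack by the sulfur on O5. The fluorinated acyl group should make O5 a better electrophile and O7 a better leaving group. That group should lower the barrier somewhat. The forecaster guessed a figure for the barrier above the complex. The forecaster reasoned that a very weak oxygen-oxygen bond would be traded for a strong sulfur-oxygen bond. Such a strongly exothermic step should have an early transition state. The forecaster reasoned that the attack on O5 and the loosening of O5-O7 would be the demanding part and would come first, and that S1-O5 would change before H5-O4. The forecaster thought H5 would simply relax onto O4 once O7 became a carboxylate oxygen. The forecaster pictured two stages through one transition state: oxygen transfer first, then proton relocation.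

Before we put numbers on the board, a convention: the level is B3LYP-D3(BJ)/def2-SVP in the gas phase and the energies are given in electronic energy, unless something else is named; a barrier is counted from the complex of the two partners. Likewise, by bond order is meant the Wiberg bond order in the IAO basis, by charge the IAO charge. With that agreed, we walk the path from the reactant end.

Where does the transition state lie? The transition state comes at 39% of the stretch of the path in which the bonds change. Now S1-O5 and O5-O7 at that saddle point: at 39% of the stretch of the path in which the bonds change the electronic energy at B3LYP-D3(BJ)/def2-SVP in the gas phase is 12.1 kcal/mol above the complex of the two partners, with S1-O5 at 2.15 Å (bond order 0.44), H5-O4 at 1.68 Å (0.13), O5-H5 at 1.00 Å (0.73), O5-O7 at 1.82 Å (0.51).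

How high is that saddle point? The calculation gives a barrier in electronic energy above the complex of the two partners at ωB97M-V/def2-TZVP//B3LYP-D3(BJ)/def2-SVP in the gas phase that comes to 18.8 kcal/mol. Beside it we write a barrier in electronic energy above the complex of the two partners at B3LYP-D3(BJ)/def2-SVP in the gas phase that comes to 12.1 kcal/mol. The blind forecast of 13.0 kcal/mol for the barrier in electronic energy above the complex of the two partners at B3LYP-D3(BJ)/def2-SVP in the gas phase lies 0.9 kcal/mol over the calculated value and counts as a hit. On where the saddle point lies, the blind forecast that the transition state would be early holds: the four forming and breaking bonds have made 26% of their change in bond order at the transition state, on average: by that measure (under 40% early, over 60% late) it is early; where it lies on the way, in per cent of the stretch, is another measure.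

Do the bonds change together or one after the other? The blind forecast that S1-O5 would change before H5-O4 along the path holds: along the path H5-O4 lags behind S1-O5. S1-O5 reaches half of its change at 52% of the stretch of the path in which the bonds change, and H5-O4 reaches half of its change at 88% of that stretch. As for the proton, along the path H5-O4 and O5-H5 change together. Then the shape of the profile: the blind forecast that the path would run in two stages does not hold: the path runs in one stage.

Our second point concerns H5 and O4: at 99% of the stretch of the path in which the bonds change the electronic energy at B3LYP-D3(BJ)/def2-SVP in the gas phase is 14.5 kcal/mol below the complex of the two partners, with S1-O5 at 1.62 Å (bond order 1.05), H5-O4 at 1.13 Å (0.59), O5-H5 at 1.44 Å (0.27), O5-O7 at 2.30 Å (0.03). The point at 99% of that stretch is not the path's end: its energy stands 31.3 kcal/mol above the minimum at the product end of the path. The whole path carries a -45.8 kcal/mol reaction energy in electronic energy between the minima at the two ends of the path at B3LYP-D3(BJ)/def2-SVP in the gas phase. Oxidised sulfur needs a larger basis than def2-SVP. B3LYP-D3(BJ)/def2-SVP puts this step's reaction energy too high: on the same geometries ωB97M-V/def2-TZVP gives -55.9 kcal/mol.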